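`C[Si:8](C)(C)[C:3](c1ccoc1)=[O:7]`

Si8-O7 has to be made and Si8-C3 has to be broken in `C[Si:8](C)(C)[C:3](c1ccoc1)=[O:7]>>C[Si:8](C)(C)[O:7][C:3]c1ccoc1`. As drawn, from left to right, this step is a 1,2-shift of silicon from carbon to oxygen in an acylsilane.

What stands on the left? It is `C[Si:8](C)(C)[C:3](=[O:7])c1ccoc1`, a neutral acylsilane. Its carbonyl carbon, C3, is double-bonded to O7 and also bonded to Si8 and to a ring carbon of a furan. That ring has five atoms, four carbons and one oxygen. The ring carbon bonded to C3 has no bond to the ring oxygen: one ring carbon lies between them. Si8 bears three methyl groups.

What stands on the right? It is `C[Si:8](C)(C)[O:7][C:3]c1ccoc1`, a neutral siloxycarbene. Here the chain runs from Si8 through O7 to C3, and C3 is bonded to the furan ring. C3 is drawn with no hydrogen and no charge.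

What becomes of the link between C3 and O7? C3-O7 drops to a single bond. O7 has one neighbour on the left and two on the right, while C3 has three neighbours on the left and two on the right.

The two levels differ in how the energy is computed, not in the structures: the geometries are those of B3LYP-D3(BJ)/def2-SVP; each reaction energy is taken between the reactant and the product, each at its lowest located minimum; the energies are electronic, in the gas phase. This step's reaction energy reads 28.7 kcal/mol at B3LYP-D3(BJ)/def2-SVP and 25.7 kcal/mol at B3LYP-D3(BJ)/def2-TZVP: a shift of -3.0 kcal/mol. For this class (105 counted steps), shifts run from -4.2 kcal/mol to -3.3 kcal/mol in eight cases of ten, with a median of -3.7 kcal/mol; among those counted, this step lies over that span. As to a further step of the class, the class's rule gives that step's reaction energy at B3LYP-D3(BJ)/def2-TZVP as the one at B3LYP-D3(BJ)/def2-SVP less 3.7 kcal/mol, usually to within 0.5 kcal/mol, as far as that span reaches from the median; that margin is on the change of level alone. For this step the rule yields 28.7 kcal/mol less 3.7 kcal/mol, that is 25.0 kcal/mol, against 25.7 kcal/mol at B3LYP-D3(BJ)/def2-TZVP; the two values lie 0.7 kcal/mol apart, outside the margin.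

How often such an estimate holds was counted on some computed cases of the class; for further cases it may hold less often.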